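The step is `[Au+:1]<-1(<-[C:2]2N(C=CN2c2c(cccc2C)C)c2c(cccc2C)C)<-[C:5](C)#[C:4]1c1c(cc(cc1)C(=O)Oc1ccc2C(N(C)C(=O)c2c1)=O)[NH2:3]>>[Au:1]([C:4]1=[C:5]([NH2+:3]c2c1ccc(c2)C(Oc1ccc2c(c1)C(=O)N(C)C2=O)=O)C)<-[C:2]1N(c2c(C)cccc2C)C=CN1c1c(cccc1C)C`. As the drawing has it, C5-N3 forms, and Au1-C5 breaks. What happens here is the attack of an ortho heteroatom on an aryl alkyne bound to gold. The ligands on Au1 at the start include a dixylyl imidazolylidene carbene, and Au1 also holds C4 and C5 of the alkyne side-on. C5 carries a methyl group, and C4 carries an aryl ring with the amine N3 on the neighbouring ring carbon and an aryl ester on the same ring. In the drawn end, N3 and C5 are bonded inside a ring fused to that aryl ring, and Au1 sits on C4 alongside the carbene. Geometries and energies stem from a neural network potential, OrbMol v2. The complex is a cation with one charge, treated without a counterion.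

The forecaster saw the drawing, the kind of step, the method and a note on the starting form, and no number. The forecaster took the gold cation to draw electron density from the alkyne and leave C5, the carbon with the methyl group, electrophilic, open to attack by the amine N3 while gold slipped towards C4 to become a vinyl gold. It judged that the donating carbene would temper the pull of the metal yet stabilise the developing vinyl gold, and that the xylyl groups lay too far from the reacting site to add much strain. The ester, meta to N3, was thought to weaken the amine only a little, and the remote imide-bearing aryl group to count for little. The forecaster placed the main cost in bending the alkyne and reaching an awkward approach within a small ring, which suggested a moderate barrier. A strong carbon-nitrogen bond gained at the expense of an alkyne pi bond pointed downhill, though a charge left on an unconjugated ammonium, with no base present, was taken to limit the gain. The forecaster then reasoned that an exothermic step pointed to a somewhat early saddle point, with N3 still far from C5 and gold already stretched away from C5 through slippage.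

OrbMol v2 imitates ωB97M-V/def2-TZVPD, and a small network trained at this level on similar steps corrected its electronic energies. Zero-point energy is left out of the electronic energies. Counting starts at the first minimum, in gas-phase electronic energy. The computation returns a climb of 14.1 kcal/mol to the saddle point. A single starting conformer lies behind the barrier. On the barrier the forecaster said 14.0 kcal/mol, which is 0.1 kcal/mol too low. The second minimum sits 6.3 kcal/mol below the first. The guess for the end minus the start, -13.0 kcal/mol, came out 6.7 kcal/mol too low. The profile also holds a barrier of 20.4 kcal/mol for the way back.

C5-N3 is 2.31 Å in the transition structure and 1.52 Å in the second minimum. The guess of 2.05 Å for C5-N3 in the transition structure turned out 0.26 Å too short. Au1-C5 is 2.25 Å in the first minimum, 2.73 Å at the saddle and 3.08 Å in the second minimum. The guess for Au1-C5 in the transition state, 2.65 Å, lay 0.08 Å too short. The remaining coordinates complete the picture. Au1-C4 moves from 2.23 Å in the first minimum to 2.08 Å at the saddle point and to 2.04 Å in the second minimum. C4-C5 passes from 1.23 Å through 1.26 Å in the transition structure to 1.33 Å. The angle Au1-C4-C5 reads 107° at the saddle, against 75° in the first minimum and 130° in the second minimum.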